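`O=[C:4]=[CH:7]Cl.O=[C:1]=[CH:6]Cl`

Both reactions start from the same molecule, `O=C=CCl`, with carbonyl carbon C4 doubly bonded to C7, and C7 bearing chlorine. The second molecule has the same core in both reactions: carbonyl carbon C1 doubly bonded to C6. In each case C7-C1 forms and C4-C6 forms, while C7-C4 drops to a single bond and C6-C1 drops to a single bond. Each product is a four-membered carbon ring with two carbonyl groups.

Only the group on C6 differs. The chloro member has chlorine there, in `O=C=CCl`, and the trifluoromethyl member has a trifluoromethyl group there, in `O=[C:1]=[CH:6]C(F)(F)F`. The group therefore sits directly on a reacting atom: C6 gains the new bond to C4, and its neighbour C1 gains the new bond to C7.

How high is the barrier with each group? How far has each new bond come at the transition state, what charge sits on the carbons at the site of the change, and where does each reaction end?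

What follows is electronic energy at ωB97M-V/def2-TZVP on geometries from B3LYP-D3(BJ)/def2-SVP in the gas phase wherever nothing else is named, with each barrier counted from the separated molecules. In the calculation, going from the chloro member to the trifluoromethyl member raises the barrier in electronic energy above the separated molecules at ωB97M-V/def2-TZVP//B3LYP-D3(BJ)/def2-SVP in the gas phase by 4.7 kcal/mol, from 15.5 kcal/mol to 20.2 kcal/mol.

Charges are IAO charges and bond orders are Wiberg bond orders in the IAO basis, at B3LYP-D3(BJ)/def2-SVP. The group stands on C6. The bond to look at now is C4-C6, the new bond at that atom. In the computed structures, C4-C6 has made 11% of its change in bond order at the transition state of the chloro member, and C4-C6 has made 16% of its change in bond order at the transition state of the trifluoromethyl member. The other new bond, C7-C1, joins C1, the neighbour of C6, to C7. The share of its change in bond order that C7-C1 has made at the transition state of the chloro member, 60%, is smaller than that at the transition state of the trifluoromethyl member, 73%. Which of the two bonds is further along in each member? At the transition state of the chloro member, C7-C1 is further along than C4-C6, and at the transition state of the trifluoromethyl member, C7-C1 is further along than C4-C6. And where on the path does each saddle point stand? The transition state of the chloro member is early, and the transition state of the trifluoromethyl member is central.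

The charges come next, at the atoms of the new bond at C6. On C6 itself, the charge on C6 at the transition state of the trifluoromethyl member, -0.40 e, is more negative than that at the transition state of the chloro member, -0.35 e. At C4, the atom that C6 bonds to, the charge on C4 at the transition state of the trifluoromethyl member, 0.53 e, is more positive than that at the transition state of the chloro member, 0.50 e.

For the two products, the reaction energy in electronic energy between the separate, relaxed molecules of the two sides at ωB97M-V/def2-TZVP//B3LYP-D3(BJ)/def2-SVP in the gas phase for the trifluoromethyl member, -27.4 kcal/mol, is higher than that for the chloro member, -32.5 kcal/mol.

How does the barrier go with the progress of C7-C1 in this pair?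

In this pair the lower barrier in electronic energy above the separated molecules at ωB97M-V/def2-TZVP//B3LYP-D3(BJ)/def2-SVP in the gas phase goes with the smaller share of its change in bond order that C7-C1 has made at the transition state.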